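What barrier, what lengths of the two forming bonds and what position of the transition state along the path belong to the step `CC(=O)[CH:3]=[N+:2]=[N-:6].C[C:4](C)=[CH:9]C1CC1>>CC(=O)[C@H:3]1[N:2]=[N:6][C:4](C)(C)[C@@H:9]1C1CC1`?

The forecaster could see the structures, the bonds that change, the level and the medium, and it could see no number of the calculation. As drawn, from left to right, this step is a 1,3-dipolar cycloaddition of a diazo compound to an alkene. Partner A is `CC(=O)[CH:3]=[N+:2]=[N-:6]`, which bears N2, C3 and N6, and partner B is `C[C:4](C)=[CH:9]C1CC1`, which bears C4 and C9.

The structures can be read directly. The acetyl group stands on C3, two methyl groups stand on C4, and a cyclopropyl group stands on C9. In partner A, N2 stands between C3 and N6. In partner B, C4 and C9 are joined by the double bond. Two bonds form as drawn, C3-C9 and N6-C4. C3-N2 drops to a single bond, and C9-C4 drops to a single bond. The product carries a ring of five atoms.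

The forecaster reasoned that the acetyl group would make the diazo partner electron-poor. It expected the accepting orbital of that partner to be low and, probably mistakenly, to be concentrated on C3; in a diazo ketone that orbital is usually larger on the terminal nitrogen. The forecaster judged the alkene to be the electron-rich partner because its methyl groups and its cyclopropyl group should donate electron density. It expected the larger lobe of the donating orbital on C9, the less substituted carbon. The forecaster concluded that the interaction between C3 and C9 would dominate, and that C3-C9 should be markedly shorter than N6-C4 at the transition state. It reasoned that, on its picture of the accepting orbital, the nitrogen end would be the weaker party in that interaction, and that the two methyl groups on C4 should push N6 away. The forecaster expected the three substituents on the alkene and the bending of the diazo unit to raise the barrier somewhat. It inferred an early transition state, since both forming bonds should be long and little charge should have developed in the ring.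

The calculation now takes these questions in turn, beginning with the geometry. The reacting atoms form a ring of five atoms at the transition state, and its shape is s-trans: the oxygen of the non-reacting carbonyl group on C3 lies on the side of its bond to C3 away from the double bond C3-N2. The optimised structure has C3-C9 measuring 2.25 Å at the transition state, and the forecast of 2.20 Å for C3-C9 turned out 0.05 Å too short, which counts as a hit. The same structure has N6-C4 measuring 2.18 Å. The forecast of 2.62 Å for N6-C4 turned out 0.44 Å too long. The ring of the product has C3-C9 measuring 1.53 Å at the product end of the path and N6-C4 measuring 1.50 Å.

Lengths alone leave open how far the bonding has gone. The bond orders are of Wiberg's kind, in the IAO basis and the charges are IAO charges, at B3LYP-D3(BJ)/def2-SVP. The bond order of C3-C9 at the transition state, 0.34, and that of N6-C4, 0.33, are about the same. Elsewhere in the ring, the saddle point has C3-N2 with a bond order of 1.22 at the transition state, C9-C4 with a bond order of 1.46 and N2-N6 with a bond order of 2.24. How far have the forming bonds come? C3-C9 has made 34% of its change in bond order, and N6-C4 has made 35% of its change in bond order. The two forming bonds have made 35% of their change in bond order on average. As to where the saddle point lies on the path, the blind forecast that the transition state would be early holds: the saddle point is early. The path runs in one stage, and along the path C3-C9 and N6-C4 change together. N6-C4 and C3-C9 are about equally far along at the transition state, with a synchronicity of 0.99 at the transition state.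

The frontier orbitals of the separate partners come next. Partner A has the HOMO of partner A at -6.9 eV at B3LYP-D3(BJ)/def2-SVP and the LUMO of partner A at -2.2 eV at B3LYP-D3(BJ)/def2-SVP. Partner B has the HOMO of partner B at -6.0 eV at B3LYP-D3(BJ)/def2-SVP and the LUMO of partner B at 0.6 eV at B3LYP-D3(BJ)/def2-SVP. The gap from the HOMO of partner A to the LUMO of partner B at B3LYP-D3(BJ)/def2-SVP, 7.5 eV, is larger than the gap from the HOMO of partner B to the LUMO of partner A at B3LYP-D3(BJ)/def2-SVP, 3.8 eV.

Then the energies. For all that now comes, unless something else is named, barriers are counted from the separated molecules and given in electronic energy, in the gas phase, at ωB97M-V/def2-TZVP//B3LYP-D3(BJ)/def2-SVP. Reaching the saddle point takes a change of shape in both partners, and that cost can be split by partner. The electronic distortion energy of partner B at B3LYP-D3(BJ)/def2-SVP in the gas phase, 10.4 kcal/mol, is smaller than that of partner A, 26.0 kcal/mol. The 26.0 kcal/mol of electronic energy to distort partner A, the 10.4 kcal/mol of electronic energy to distort partner B and the electronic interaction energy of -20.8 kcal/mol between them add up to the barrier of 15.6 kcal/mol in electronic energy above the separated molecules at B3LYP-D3(BJ)/def2-SVP in the gas phase. The step as a whole ends with a -34.6 kcal/mol reaction energy at ωB97M-V/def2-TZVP//B3LYP-D3(BJ)/def2-SVP in the gas phase, in electronic energy, between the separate, relaxed molecules of the two sides. Two continuum media were tried on the climb. Going from the gas phase to the SMD (solvation model based on density) continuum model of toluene at B3LYP-D3(BJ)/def2-SVP, in electronic energy, raises the barrier, counted from the separated molecules, by 1.6 kcal/mol. Going from the gas phase to the SMD (solvation model based on density) continuum model of acetonitrile at B3LYP-D3(BJ)/def2-SVP, in electronic energy, raises the barrier, counted from the separated molecules, by 2.0 kcal/mol.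

Last comes the height of the barrier itself, across the functionals. One set of structures, the saddle point and the minima on both sides as optimised at B3LYP-D3(BJ)/def2-SVP, gives a barrier in electronic energy above the separated molecules in the gas phase of 15.6 kcal/mol at B3LYP-D3(BJ)/def2-SVP, 18.2 kcal/mol at M06-2X/6-31G(d), 19.7 kcal/mol at ωB97X-D/6-311+G(d,p), 22.8 kcal/mol at ωB97X-D/def2-TZVP and 20.3 kcal/mol at ωB97M-V/def2-TZVP. The blind forecast of 18.5 kcal/mol for the barrier in electronic energy above the separated molecules at ωB97M-V/def2-TZVP//B3LYP-D3(BJ)/def2-SVP in the gas phase turned out 1.8 kcal/mol too low, which counts as a hit.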